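`[NH:9]=[CH2:3].[H]/N=[C:2](/C)[O:1]C`

Let us put the fork on the board. Both channels begin with the same two molecules, `N=[CH2:3]` and `[H]/N=[C:2](/C)[O:1]C`, and both draw the reacting atoms into a ring of four atoms at the transition state. What differs is which edge of the small imine meets the bond C2-O1.

In channel 1 the small imine offers C3 and the hydrogen H3 on it. The whole step is `N=[CH2:3].[H]/N=[C:2](/C)[O:1]C>>[H]/N=[CH:3]\[O:1]C.[H]/N=[CH:2]/C`. O1-C3 forms and C2-H3 forms, while C3-H3 breaks and C2-O1 breaks. The methoxy group and a hydrogen trade places between two imine carbons, and the product side holds two molecules, `[H]/N=C\OC` and `[H]/N=C/C`.

In channel 2 the small imine offers C3 and N9, its two heavy atoms. Written out with that channel's labels, it is `[NH:9]=[CH2:3].[H]/N=[C:2](/C)[O:1]C>>[H]/N=[C:2](/C)[CH2:3][NH:9][O:1]C`. C3-C2 forms and N9-O1 forms, and C2-O1 breaks. The imine is inserted between C2 and O1, and the product is one molecule, `[H]/N=C(/C)CNOC`.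

We have three questions. How far has each changing bond come at each saddle point? How is the charge spread over the four ring atoms? How high does each saddle point stand?

A word on terms before we go on: by bond order is meant the Wiberg bond order in the IAO basis, by charge the IAO charge, at B3LYP-D3(BJ)/def2-SVP on the data set's geometries.

We take channel 1 and ask about the two new bonds: C2-H3 has made 42% of its change in bond order at the transition state of channel 1, and O1-C3 has made 41% of its change in bond order. For the two bonds that break: C3-H3 has made 46% of its change in bond order, and C2-O1 has made 64% of its change in bond order. Setting C2-O1 against its partner on oxygen, C2-O1 is further along than O1-C3 at the transition state of channel 1. On the two bonds at C2, at the transition state of channel 1, C2-H3 is less advanced than C2-O1. For the hydrogen between its two carbons, at the transition state of channel 1, C3-H3 and C2-H3 are about equally far along. Around the ring we find O1 with a charge of -0.47 e at the transition state of channel 1 and C2 with a charge of 0.27 e, and on the imine side C3 with a charge of 0.10 e and H3 with a charge of 0.09 e.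

Now channel 2. For the new bonds there, C3-C2 has made 53% of its change in bond order at the transition state of channel 2, and N9-O1 has made 44% of its change in bond order. For the bond that breaks, C2-O1 has made 59% of its change in bond order. The ring atoms are O1 with a charge of -0.43 e and C2 with a charge of 0.32 e, with C3 with a charge of -0.21 e and N9 with a charge of -0.26 e from the imine. C3 appears in both rings, and we can set its two charges side by side on the board. On where the saddle points lie between their two sides, the transition state is central in both channels.

Next come the energies, and we fix the convention: unless something else is named, an energy here is an electronic energy at B3LYP-D3/TZVP in the gas phase, and a barrier is counted from the separate reactants, each as the data set optimised it on its own. The energies are the RGD1 data set's own, at B3LYP-D3/TZVP; the set assigned each saddle point to its reaction with a trained classifier and reports no path followed from any of them at a DFT level; bond orders and charges are ours, at B3LYP-D3(BJ)/def2-SVP on the data set's geometries.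

What does each product side come to? In the calculation, the reaction energy in electronic energy at B3LYP-D3/TZVP in the gas phase (between the molecules of the two sides, each as the data set optimised it on its own) on channel 1, -0.2 kcal/mol, is lower than that on channel 2, 20.1 kcal/mol.

And how high are the two saddle points above the common zero? The computed answer is that from channel 1 to channel 2 the barrier in electronic energy at B3LYP-D3/TZVP in the gas phase (above the separate reactants, each as the data set optimised it on its own) goes up by 7.0 kcal/mol, from 74.3 kcal/mol to 81.3 kcal/mol.

One caution belongs beside these two barriers. No winner is named among these channels: the data set holds further channels from this reactant that are not told here.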